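Before any number is trusted, what do the drawings alone say? In `C[C:7](C)=[N+:1]=[N-:9]` the carbon C7 bears two methyl groups and is doubly bonded to N1, which carries the formal positive charge; the terminal N9 carries the negative one. In `C/[CH:3]=[CH:8]/C=O` the double bond C8-C3 has a methyl group on C3 and the aldehyde group on C8. The product `C[C:7]1(C)[N:1]=[N:9][C@@H:3](C)[C@@H:8]1C=O` is a five-membered ring. Two bonds form: C7-C8 closes between the dimethyl carbon and the carbon next to the aldehyde, and N9-C3 closes between the terminal nitrogen and the methyl-bearing carbon. C7-N1 drops to a single bond, and C8-C3 drops to a single bond as well. The whole change reads `C[C:7](C)=[N+:1]=[N-:9].C/[CH:3]=[CH:8]/C=O>>C[C:7]1(C)[N:1]=[N:9][C@@H:3](C)[C@@H:8]1C=O`, and the saddle point located for it has the aldehyde's carbonyl group s-trans to the reacting double bond C8-C3.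

What has to be fixed before a barrier means anything? The convention must be stated, and it is this: what follows is electronic energy at B3LYP-D3(BJ)/def2-SVP in the gas phase wherever nothing else is named, with each barrier counted from the separated molecules. The saddle point and the minima on both sides were optimised at that level; each other level is a single point on those structures.

How far does the barrier of this step depend on the level that is named beside it? By how much, and in which direction, for each of the three other levels?

Take the shifts one level at a time. With the same functional name in its plain form and the other small basis set, set against B3LYP-D3(BJ)/def2-SVP, B3LYP/6-31G(d)//B3LYP-D3(BJ)/def2-SVP raises the barrier, counted from the separated molecules, by 8.1 kcal/mol, both in electronic energy in the gas phase. What does the triple-zeta basis set do? Here set against B3LYP-D3(BJ)/def2-SVP, B3LYP-D3(BJ)/def2-TZVP//B3LYP-D3(BJ)/def2-SVP raises the barrier, counted from the separated molecules, by 2.7 kcal/mol, both in electronic energy in the gas phase. And the remaining level? In that case set against B3LYP-D3(BJ)/def2-SVP, ωB97M-V/def2-TZVP//B3LYP-D3(BJ)/def2-SVP raises the barrier, counted from the separated molecules, by 3.0 kcal/mol, both in electronic energy in the gas phase.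

Which barriers, then, stand behind these shifts? At the geometry's own level the calculation finds a barrier of 5.3 kcal/mol in electronic energy above the separated molecules at B3LYP-D3(BJ)/def2-SVP in the gas phase. The single point that comes next in the order yields a barrier of 13.5 kcal/mol in electronic energy above the separated molecules at B3LYP/6-31G(d)//B3LYP-D3(BJ)/def2-SVP in the gas phase. The third entry is a barrier of 8.1 kcal/mol in electronic energy above the separated molecules at B3LYP-D3(BJ)/def2-TZVP//B3LYP-D3(BJ)/def2-SVP in the gas phase. The fourth is a barrier of 8.3 kcal/mol in electronic energy above the separated molecules at ωB97M-V/def2-TZVP//B3LYP-D3(BJ)/def2-SVP in the gas phase.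

What of the energy between the two sides of the reaction? The optimisation level has a reaction energy in electronic energy between the separate, relaxed molecules of the two sides at B3LYP-D3(BJ)/def2-SVP in the gas phase that comes to -31.6 kcal/mol. In the same order there comes a reaction energy in electronic energy between the separate, relaxed molecules of the two sides at B3LYP/6-31G(d)//B3LYP-D3(BJ)/def2-SVP in the gas phase that comes to -25.5 kcal/mol. Then there is a reaction energy in electronic energy between the separate, relaxed molecules of the two sides at B3LYP-D3(BJ)/def2-TZVP//B3LYP-D3(BJ)/def2-SVP in the gas phase that comes to -26.9 kcal/mol. The series closes with a reaction energy in electronic energy between the separate, relaxed molecules of the two sides at ωB97M-V/def2-TZVP//B3LYP-D3(BJ)/def2-SVP in the gas phase that comes to -39.2 kcal/mol.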